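What happens in the step `c1c(cc2[nH]c(=O)n(c2[n:4]1)-c1c(F)cccc1)C(O)=O.[CH2:9]([Br:1])c1ccc(F)cc1>>[nH]1c(=O)n(-c2c(F)cccc2)c2[n+:4](cc(C(=O)O)cc21)[CH2:9]c1ccc(cc1)F.[Br-:1]`: which bonds change, what does the transition state look like, and what is the barrier?

N4-C9 forms and C9-Br1 breaks. In kind, the step is a halide displacement at carbon by the ring nitrogen of a pyridine-type heteroarene. C9 is a methylene carbon that carries Br1 and a fluorophenyl ring. N4 is a ring nitrogen with no hydrogen on it, bonded to a ring carbon that bears hydrogen and to a fusion carbon. That fusion carbon is bonded to the ring nitrogen carrying the other fluorophenyl group. The carboxylic acid group sits on the same ring as N4, though on neither of the atoms bonded to it. In the product N4 bears a formal positive charge and bromide is the anion.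

How stretched is the breaking bond, and how close are the two reacting atoms at the transition state? The reactant has C9-Br1 measuring 1.96 Å at the start of the path. The optimised transition state has lengths of 1.92 Å for N4-C9 and 2.65 Å for C9-Br1 at the saddle point, and the product has an N4-C9 distance of 1.50 Å at the end of the path. How close to a straight line do N4, C9 and Br1 stand? The saddle point has an angle N4-C9-Br1 of 163° in the transition state.

How far has each bond changed, and which partner gives charge to the other? For these two questions, Wiberg bond orders and charges were taken from GFN2-xTB. The transition state has N4-C9 with a bond order of 0.38 in the transition structure and C9-Br1 with a bond order of 0.41. As for the charge, the substrate has given up charge at the saddle point, and the fluorobenzyl bromide has taken up charge at the transition state.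

What is the barrier? The neural network potential OrbMol v2 yielded energies and geometries. For the energy, numbers mean gas-phase electronic energy, measured from the two partners' complex, unless said otherwise. The calculation places the step at a 36.3 kcal/mol barrier. The path was traced from a single starting conformer. The potential imitates ωB97M-V with def2-TZVPD.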